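We write the step on the board: `C/[CH:4]=[CH:5]/[CH:9]=[CH:2]/Cl.N#Cc1cccc([CH:7]=[O:8])c1>>C[C@H:4]1[CH:5]=[CH:9][C@@H:2](Cl)[O:8][C@@H:7]1c1cccc(C#N)c1`. The forecaster reasoned that the cyano group on the ring would make C7 a good acceptor, and that the carbonyl oxygen would be a weak donor toward C2.

As drawn, from left to right, this step is a hetero-Diels-Alder reaction of a diene with a heterodienophile. Partner A is `C/[CH:4]=[CH:5]/[CH:9]=[CH:2]/Cl`, which bears C2, C4, C5 and C9, and partner B is `N#Cc1cccc([CH:7]=[O:8])c1`, which bears C7 and O8.

Let us read what the drawing fixes. Partner A carries a methyl group on C4 and a chlorine on C2, and partner B carries its aryl ring on C7. Two bonds form, C4-C7 and C2-O8, and these close a six-membered ring with one oxygen in it. In that ring C5-C9 rises to a double bond, while C4-C5 and C9-C2 drop to a single bond. C7-O8 drops to a single bond as well.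

Now we go back to the forecaster's thinking. The forecaster reasoned that the methyl group should raise the donor ability of C4. It reasoned that the chlorine should stabilize positive charge at C2 through its lone pairs. The forecaster expected the methyl-bearing end to attack C7 and the oxygen to close late. It expected C4-C7 to be the shorter contact at the transition state and C2-O8 to be clearly the longer one. The forecaster concluded that one bond fairly advanced and the other barely begun would still make a central transition state. The forecaster judged that an aldehyde without activation would be a moderate partner. It reasoned that the chlorine would reduce the electron richness of the diene, and that both points would push the barrier up.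

Let us turn to the energies. What follows is electronic energy at B3LYP-D3(BJ)/def2-SVP in the gas phase, with each barrier counted from the separated molecules, wherever nothing else is named. We begin with a -26.6 kcal/mol reaction energy between the separate, relaxed molecules of the two sides, in electronic energy at B3LYP-D3(BJ)/def2-SVP in the gas phase. How high is the saddle point? A first functional on the same structures gives a barrier that comes to 26.1 kcal/mol above the separated molecules, in electronic energy at M06-2X/def2-TZVP//B3LYP-D3(BJ)/def2-SVP in the gas phase. A second brings a barrier that comes to 26.0 kcal/mol above the separated molecules, in electronic energy at ωB97M-V/def2-TZVP//B3LYP-D3(BJ)/def2-SVP in the gas phase. A third brings a barrier that comes to 28.1 kcal/mol above the separated molecules, in electronic energy at ωB97X-D/def2-TZVP//B3LYP-D3(BJ)/def2-SVP in the gas phase. Last on the board stands a barrier that comes to 21.2 kcal/mol above the separated molecules, in electronic energy at B3LYP-D3(BJ)/def2-SVP in the gas phase. The blind forecast of 23.0 kcal/mol for the barrier in electronic energy above the separated molecules at B3LYP-D3(BJ)/def2-SVP in the gas phase was 1.8 kcal/mol too high, which counts as a hit.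

We set the frontier orbitals side by side. Of the two pairings, the gap from the HOMO of partner B to the LUMO of partner A at B3LYP-D3(BJ)/def2-SVP, 6.6 eV, is larger than the gap from the HOMO of partner A to the LUMO of partner B at B3LYP-D3(BJ)/def2-SVP, 3.6 eV. How much charge moves between the partners? By bond order is meant the Wiberg bond order in the IAO basis, by charge the IAO charge. Partner A has given up 0.25 e of charge at the transition state, and partner B has taken up 0.25 e of charge at the transition state.

This is the exo path, and at the transition state the reacting atoms form a ring of six atoms. Our reference for the carbon-carbon bond is C4-C7 measuring 1.54 Å at the product end of the path. The saddle point has C4-C7 measuring 2.11 Å at the transition state. The forecast of 2.05 Å for C4-C7 was 0.06 Å too short, which counts as a hit.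

The carbon-oxygen bond gets the same treatment, with C2-O8 measuring 1.37 Å at the product end of the path. The saddle point has C2-O8 measuring 1.92 Å at the transition state. The forecast of 2.45 Å for C2-O8 was 0.53 Å too long.

Turning to bond orders, the bond order of C4-C7 at the transition state, 0.45, and that of C2-O8, 0.41, are about the same. The four-carbon chain shows a bond order of 1.48 for C5-C9 at the transition state, a bond order of 1.36 for C4-C5 and a bond order of 1.35 for C9-C2. The old carbonyl shows a bond order of 1.37 for C7-O8. How far have the two forming bonds come? C4-C7 has covered 47% of the way to its product bond order, and C2-O8 has covered 40% of the way to its product bond order. The two forming bonds have made 43% of their change in bond order on average, alongside a synchronicity of 0.92 at the transition state. The blind forecast that the transition state would be central holds: this is a central transition state.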